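Take the bonds that have to be made and broken in `C[Si](C)(C)[C@@H:7]1[C:5](=O)[CH:9]=[C:4]1c1ncco1>>C[Si](C)(C)/[CH:7]=[C:4](/c1ncco1)[CH:9]=[C:5]=O`. One bond breaks, C5-C7. No new bond forms between atoms that were apart. What is made, then? Look at the bonds around the break: C4-C7 rises to a double bond, C9-C4 drops to a single bond, and C5-C9 rises to a double bond, which leaves C5 doubly bonded to both C9 and its oxygen. The reactant holds a four-membered carbon ring, with the trimethylsilyl group on C7 and the oxazole ring on C4. The product carries those same two groups on an open chain that ends at C5. The step drawn here, read from left to right, is an electrocyclic ring opening of a cyclobutenone to a vinylketene.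

The saddle point and the minima on both sides were optimised at B3LYP-D3(BJ)/def2-SVP, and every other level here is a single point on those geometries. So what do you want to know? How high is the barrier to opening the ring? Does the step as a whole release energy or cost it? And how far do those numbers differ from level to level?

Let us fix the convention: energies are given in electronic energy at B3LYP-D3(BJ)/def2-SVP in the gas phase, unless something else is named, and a barrier is counted from the reactant at its lowest located minimum. Start with the geometry's own level. The calculation gives a barrier of 23.2 kcal/mol in electronic energy above the reactant at its lowest located minimum at B3LYP-D3(BJ)/def2-SVP in the gas phase. Beside it stands a -0.5 kcal/mol reaction energy in electronic energy between the separate, relaxed molecules of the two sides at B3LYP-D3(BJ)/def2-SVP in the gas phase.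

Now keep the geometries and take the next level. What comes out for the barrier? You get a barrier of 25.0 kcal/mol in electronic energy above the reactant at its lowest located minimum at ωB97M-V/def2-TZVP//B3LYP-D3(BJ)/def2-SVP in the gas phase. For the two sides of the reaction there is a 0.8 kcal/mol reaction energy in electronic energy between the separate, relaxed molecules of the two sides at ωB97M-V/def2-TZVP//B3LYP-D3(BJ)/def2-SVP in the gas phase. Set that barrier against the one you started with: in electronic energy in the gas phase, the change from B3LYP-D3(BJ)/def2-SVP to ωB97M-V/def2-TZVP//B3LYP-D3(BJ)/def2-SVP raises the barrier, counted from the reactant at its lowest located minimum, by 1.8 kcal/mol.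

One more level remains, on those same geometries. Here the calculation arrives at a barrier of 26.3 kcal/mol in electronic energy above the reactant at its lowest located minimum at ωB97X-D/def2-TZVP//B3LYP-D3(BJ)/def2-SVP in the gas phase. The two sides now stand at a 1.7 kcal/mol reaction energy in electronic energy between the separate, relaxed molecules of the two sides at ωB97X-D/def2-TZVP//B3LYP-D3(BJ)/def2-SVP in the gas phase. And against the starting level? In electronic energy in the gas phase, the change from B3LYP-D3(BJ)/def2-SVP to ωB97X-D/def2-TZVP//B3LYP-D3(BJ)/def2-SVP raises the barrier, counted from the reactant at its lowest located minimum, by 3.2 kcal/mol.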